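`FC(F)[C:4]#[N+:5][S-:3].O=C/[CH:8]=[CH:1]/c1ccco1`

Two bonds have to be made, C4-C1 and S3-C8, in this step: `FC(F)[C:4]#[N+:5][S-:3].O=C/[CH:8]=[CH:1]/c1ccco1>>O=C[C@@H:8]1[S:3][N:5]=[C:4](C(F)F)[C@H:1]1c1ccco1`. On the left stands a chain of three atoms, C4, N5 and S3, with a positive charge drawn on N5 and a negative one on S3, and C4 carries the difluoromethyl group. The other molecule holds the double bond C1-C8, with the furan ring on C1 and the aldehyde group on C8. C1-C8 drops to a single bond. C4-N5, drawn triple on the left, is drawn double on the right. The new ring has five atoms: S3, N5, C4, C1 and C8.

The step drawn here, read from left to right, is a 1,3-dipolar cycloaddition of a nitrile sulfide to an alkene.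

The saddle point and the minima on both sides were optimised at B3LYP-D3(BJ)/def2-SVP. Every other level here is a single point on those structures. The transition state is s-cis: the non-reacting carbonyl group on C8 has its oxygen on the same side of its bond to C8 as the double bond C1-C8. Two questions are open. How high is the barrier of this step? And how far does that number differ from level to level?

The level is B3LYP-D3(BJ)/def2-SVP in the gas phase and the energies are given in electronic energy, unless something else is named; a barrier is counted from the separated molecules. The step has a 0.6 kcal/mol barrier in electronic energy above the separated molecules at B3LYP-D3(BJ)/def2-SVP in the gas phase. For the whole step the calculation has a reaction energy of -42.4 kcal/mol in electronic energy between the separate, relaxed molecules of the two sides at B3LYP-D3(BJ)/def2-SVP in the gas phase.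

What happens to the count when it starts at the complex that the two molecules form? This count yields an 8.2 kcal/mol barrier in electronic energy above the complex of the two partners at B3LYP-D3(BJ)/def2-SVP in the gas phase. Counted from the complex of the two partners the barrier in electronic energy at B3LYP-D3(BJ)/def2-SVP in the gas phase is 7.6 kcal/mol higher than counted from the separated molecules. The depth of the complex is no sharp number here: in a double-zeta basis close partners borrow each other's basis functions, and that lowers both the complex and the transition state by a few kcal/mol against the separated molecules.

What does B3LYP-D3(BJ)/6-31G(d) give as a single point on the optimised structures? The step now has a 1.4 kcal/mol barrier in electronic energy above the separated molecules at B3LYP-D3(BJ)/6-31G(d)//B3LYP-D3(BJ)/def2-SVP in the gas phase. The count from the complex yields an 8.4 kcal/mol barrier in electronic energy above the complex of the two partners at B3LYP-D3(BJ)/6-31G(d)//B3LYP-D3(BJ)/def2-SVP in the gas phase. For the whole step there is a reaction energy of -42.5 kcal/mol in electronic energy between the separate, relaxed molecules of the two sides at B3LYP-D3(BJ)/6-31G(d)//B3LYP-D3(BJ)/def2-SVP in the gas phase. In electronic energy in the gas phase, the change from B3LYP-D3(BJ)/def2-SVP to B3LYP-D3(BJ)/6-31G(d)//B3LYP-D3(BJ)/def2-SVP moves the barrier, counted from the separated molecules, by 0.8 kcal/mol, which counts as about the same.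

And what does PBE0-D3(BJ)/def2-TZVP give as a single point on the optimised structures? The step now has a 3.6 kcal/mol barrier in electronic energy above the separated molecules at PBE0-D3(BJ)/def2-TZVP//B3LYP-D3(BJ)/def2-SVP in the gas phase. For the whole step there is a reaction energy of -48.5 kcal/mol in electronic energy between the separate, relaxed molecules of the two sides at PBE0-D3(BJ)/def2-TZVP//B3LYP-D3(BJ)/def2-SVP in the gas phase. In electronic energy in the gas phase, the change from B3LYP-D3(BJ)/def2-SVP to PBE0-D3(BJ)/def2-TZVP//B3LYP-D3(BJ)/def2-SVP raises the barrier, counted from the separated molecules, by 3.0 kcal/mol.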